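This case begins at the reactant end of the path, with one molecule in which a boron atom is bound to an oxygen atom. The reaction as drawn is `C[C@H](C1OCCO1)[CH:4]=[O+:5][BH3-:8]>>C[C@H](C1OCCO1)[CH2:4][O:5][BH2:8]`. As drawn, from left to right, this step is a hydride shift from boron to carbon in the Lewis adduct of a borane and a carbonyl compound.

On the left, B8 carries three hydrogens, one of them named H8, and a formal negative charge. B8 is bound to O5, which carries a formal positive charge and is drawn with a double bond to C4. C4 carries one hydrogen of its own and is joined to a stereocentre. That stereocentre bears a methyl group and one carbon of a five-membered ring with two oxygen atoms. On the right, the former H8 stands on C4, which carries two hydrogens and is bound to O5 by a single bond. O5 links C4 to B8, B8 keeps two hydrogens, and the drawing shows no formal charges. The changes can be read from these two structures: H8-C4 forms, B8-H8 breaks, and C4-O5 drops to a single bond. The atom that moves is H8. The methyl group and the ring are drawn alike on both sides.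

What the drawing leaves open is the energy of the path and the state of these bonds along it. In this account, barriers are counted from the minimum at the reactant end of the path; unless something else is named they are given in electronic energy, in the gas phase, at B3LYP-D3(BJ)/def2-SVP. For the bonds, by bond order is meant the Wiberg bond order in the IAO basis.

How high is the barrier for carrying H8 from B8 to C4? The calculation gives a barrier in electronic energy above the minimum at the reactant end of the path at B3LYP-D3(BJ)/def2-SVP in the gas phase that comes to 15.5 kcal/mol and, beside it, a barrier in electronic energy above the minimum at the reactant end of the path at ωB97M-V/def2-TZVP//B3LYP-D3(BJ)/def2-SVP in the gas phase that comes to 14.5 kcal/mol.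

Where on the path does the transition state lie? The transition state lies at 4% of the stretch of the path in which the bonds change. Judged by how far the bond changes have come at the transition state, 7% on average (under 40% early, over 60% late), the transition state is early; the per cent of the stretch says where it lies on the way, which is another measure. The path runs in one stage.

What are the lengths and bond orders of H8-C4 and B8-H8 at a point past the transition state? At 23% of the stretch of the path in which the bonds change the electronic energy at B3LYP-D3(BJ)/def2-SVP in the gas phase is 13.6 kcal/mol above the minimum at the reactant end of the path, with H8-C4 at 1.79 Å (bond order 0.19), B8-H8 at 1.28 Å (0.70).

The bonds to read once more are H8-C4 and B8-H8, now at the close of the stretch in which the bonds change. At 100% of that stretch the energy is -13.3 kcal/mol, with H8-C4 at 1.11 Å (bond order 0.88), B8-H8 at 2.01 Å (0.04). The point at 100% of that stretch is not the path's end: its energy stands 23.6 kcal/mol above the minimum at the product end of the path. The step carries a reaction energy of -36.9 kcal/mol in electronic energy between the minima at the two ends of the path at B3LYP-D3(BJ)/def2-SVP in the gas phase.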